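`Fc1c(F)c(F)c([C:9]#[N+:1][S-:4])c(F)c1F.C[C:7]#[C:3]C(F)(F)F`

C9-C3 and S4-C7 are the two bonds to be made, and no bond between the labelled atoms has to be broken outright, in this reaction as drawn: `Fc1c(F)c(F)c([C:9]#[N+:1][S-:4])c(F)c1F.C[C:7]#[C:3]C(F)(F)F>>C[c:7]1[s:4][n:1][c:9](-c2c(F)c(F)c(F)c(F)c2F)[c:3]1C(F)(F)F`. As drawn, from left to right, this step is a 1,3-dipolar cycloaddition of a nitrile sulfide to an alkyne.

Which molecule on the left carries the sulfur? It is `Fc1c(F)c(F)c([C:9]#[N+:1][S-:4])c(F)c1F`, in which C9, N1 and S4 form a chain. C9-N1 is drawn as a triple bond. The drawing puts a positive formal charge on N1 and a negative formal charge on S4, the end of the chain. At the other end, C9 carries a pentafluorophenyl group. That group is a six-membered carbon ring with five fluorine atoms, and its sixth ring carbon is the one bonded to the chain.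

What is its partner? It is `C[C:7]#[C:3]C(F)(F)F`, an alkyne whose C3-C7 triple bond has a methyl group on C7 and a trifluoromethyl group on C3.

What stands on the right? A single molecule, `C[c:7]1[s:4][n:1][c:9](-c2c(F)c(F)c(F)c(F)c2F)[c:3]1C(F)(F)F`, with no formal charges in the drawing. Its ring has five members: three carbons, one nitrogen and one sulfur.

Which ends are joined? At S4-C7 the new ring has sulfur next to the carbon with the methyl group. At C9-C3 the carbon with the pentafluorophenyl group stands next to the carbon with the trifluoromethyl group.

What has become of the two triple bonds? C9-N1 and C3-C7 are triple on the left and stand as bonds of the new ring on the right.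

All energies are electronic energies in the gas phase; only the level of the energy changes: the geometries are those of B3LYP-D3(BJ)/def2-SVP; reaction energies are differences between the separate, relaxed molecules of the two sides. The reaction energy of this step is -71.6 kcal/mol at B3LYP/def2-SVP, -81.6 kcal/mol at B3LYP-D3(BJ)/def2-SVP; that is a shift of -10.0 kcal/mol. Over 396 counted steps of this class, the median shift is -8.8 kcal/mol and eight of ten fall between -10.6 kcal/mol and -7.0 kcal/mol; this step, one of those counted, lies inside that span. For a further step in this class, the class's rule gives its reaction energy at B3LYP-D3(BJ)/def2-SVP as the one at B3LYP/def2-SVP less 8.8 kcal/mol, usually to within 1.8 kcal/mol, as far as that span reaches from the median; the margin tells how well the one level can stand in for the other in this class, not how accurate either is. For this step the rule yields -71.6 kcal/mol less 8.8 kcal/mol, that is -80.4 kcal/mol; the calculation at B3LYP-D3(BJ)/def2-SVP has -81.6 kcal/mol, a gap of 1.2 kcal/mol, inside the margin.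

How often such an estimate holds was counted on some computed cases of the class; for further cases it may hold less often.

With the geometries unchanged, a better level, ωB97M-V/def2-TZVP, gives this step a reaction energy of -91.0 kcal/mol.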